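`C[C:1](C)=[N+:9]=[N-:6].C[C:3](C)=[S:2]`

A ring of five atoms, C1, N9, N6, C3 and S2, is where the bonds change in `C[C:1](C)=[N+:9]=[N-:6].C[C:3](C)=[S:2]>>C[C:1]1(C)[N:9]=[N:6][C:3](C)(C)[S:2]1`. As drawn, from left to right, this step is a 1,3-dipolar cycloaddition of a diazo compound to a thiocarbonyl group. Partner A is `C[C:1](C)=[N+:9]=[N-:6]`, which bears C1, N6 and N9, and partner B is `C[C:3](C)=[S:2]`, which bears S2 and C3.

In partner A, C1 carries two methyl groups and is joined by a double bond to N9, which is joined in turn to the terminal N6. In partner B, C3 carries two methyl groups and is joined by a double bond to S2. The drawn product needs two new bonds: C1-S2 forms at the carbon end of partner A, and N6-C3 forms at its nitrogen end. C1-N9 drops to a single bond, and S2-C3 drops to a single bond. N9-N6 is drawn as a double bond in the product. In the finished ring, S2 bridges C1 and C3, and the two nitrogen atoms link the same two carbons by the other route.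

Several questions stay open at this stage. How long are the two new bonds at the transition state? Which of them has come further? Which partner gives electrons to the other? How high is the barrier, and where does the step end?

The optimised transition state has lengths of 2.54 Å for C1-S2 and 2.24 Å for N6-C3 at the transition state. The finished ring has a C1-S2 distance of 1.86 Å at the product end of the path and an N6-C3 distance of 1.48 Å. Bond orders say how far each bond has come. Charges are IAO charges and bond orders are Wiberg bond orders in the IAO basis, at B3LYP-D3(BJ)/def2-SVP. The bond order of C1-S2 at the transition state, 0.27, and that of N6-C3, 0.29, are about the same. C1-S2 has made 27% of its change in bond order at the transition state, and N6-C3 has made 28% of its change in bond order. At the transition state, N6-C3 and C1-S2 are about equally far along. The bonds already present in the partners show a C1-N9 bond order of 1.33 at the transition state, an S2-C3 bond order of 1.53 and an N9-N6 bond order of 2.25. Where on the path does this point lie, and how do the bonds change along it? The transition state is early, and along the path the bonds change in one stage.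

The direction of electron flow comes next. Two pairings of frontier orbitals are open, one for each partner as the giver of electrons. Which pairing has the narrower gap? The gap from the HOMO of partner A to the LUMO of partner B at B3LYP-D3(BJ)/def2-SVP, 3.5 eV, is smaller than the gap from the HOMO of partner B to the LUMO of partner A at B3LYP-D3(BJ)/def2-SVP, 4.8 eV. Which way does charge move along the path? Partner A has given up 0.19 e of charge at the transition state, and partner B has taken up 0.19 e of charge at the transition state. At the two atoms of the forming C1-S2 bond, the path opens with a charge of -0.04 e on C1 at the reactant end of the path and a charge of -0.12 e on S2. The saddle point then has a charge of 0.06 e on C1 at the transition state and a charge of -0.17 e on S2.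

How high is the climb to this point? What follows is electronic energy at ωB97M-V/def2-TZVP on geometries from B3LYP-D3(BJ)/def2-SVP in the gas phase wherever nothing else is named, with each barrier counted from the complex of the two partners. The calculation gives a barrier of 5.5 kcal/mol in electronic energy above the complex of the two partners at ωB97M-V/def2-TZVP//B3LYP-D3(BJ)/def2-SVP in the gas phase. Where does the step end? The path closes with a -34.8 kcal/mol reaction energy in electronic energy between the minima at the two ends of the path at ωB97M-V/def2-TZVP//B3LYP-D3(BJ)/def2-SVP in the gas phase.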